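Which bonds have to be made and broken in this step, and what becomes of its barrier?

In `Fc1cc(F)cc(-c2cc[n:9]cc2)c1.C[C:1](=[O:4])[O:7][OH:2]>>Fc1cc(F)cc(-c2cc[n+:9]([O-:2])cc2)c1.C[C:1]([OH:4])=[O:7]` two bonds have to be made, N9-O2 and H2-O4, and two have to be broken, O2-H2 and O2-O7. The step drawn here, read from left to right, is an oxidation of a pyridine at nitrogen to its N-oxide by a peracid. The pyridine is `Fc1cc(F)cc(-c2cc[n:9]cc2)c1`. Its six-membered ring holds N9, which carries no substituent in this molecule. The ring carbon opposite N9 bears a phenyl ring, and that phenyl ring has a fluorine on each of its two meta positions. The peracid is peracetic acid, `C[C:1](=[O:4])[O:7][OH:2]`. Its C1 carries a methyl group, a doubly bonded O4 and a singly bonded O7, and a chain runs from O7 through O2 to H2. O2 is the atom that passes to the nitrogen: it leaves O7 and H2 and ends as the sole substituent on N9. In the N-oxide, `[O-:2][n+:9]1ccc(-c2cc(F)cc(F)c2)cc1`, N9 carries a formal positive charge and O2 a formal negative charge, and the molecule as a whole is neutral. H2 passes to O4. The other product is acetic acid, `C[C:1](=[O:7])[OH:4]`. On its C1 the two oxygens have traded roles: C1-O4 drops to a single bond, now with the former H2 on O4, and O7-C1 rises to a double bond, with O7 bearing nothing else.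

All barriers rest on electronic energies from B3LYP-D3(BJ)/def2-SVP; the zero of every barrier is the separated molecules; the structures are the gas-phase ones throughout, and a solvent model is laid on them in single-point calculations. This step's barrier is 13.0 kcal/mol in the gas phase and 7.7 kcal/mol in a conductor-like polarizable continuum model of acetonitrile, and the shift is -5.3 kcal/mol. Among the steps counted for the class, 56 in all, the same change of medium shifts the barrier by -4.6 kcal/mol in the median, and by -5.3 kcal/mol to -3.6 kcal/mol in eight of ten; this step belongs to those counted and lies at the lower edge of that span. For a further step that belongs to this class, take 4.6 kcal/mol off the value in the gas phase, and the result estimates that step's barrier in the conductor-like model of acetonitrile, plus or minus 1.0 kcal/mol, the span's greatest distance from the median; no error of a continuum model is in that margin, only the spread of the shift. This step's barrier by the rule is 13.0 kcal/mol less 4.6 kcal/mol, which is 8.4 kcal/mol, and the calculation in the conductor-like model of acetonitrile has 7.7 kcal/mol; the gap, 0.7 kcal/mol, lies inside the margin; without the 4.6 kcal/mol of the rule the gap is 5.3 kcal/mol.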